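`c1ccc([C:4]#[N+:7][S-:8])cc1.C1CC1[C:1]#[CH:9]>>c1ccc(-[c:4]2[n:7][s:8][cH:9][c:1]2C2CC2)cc1`

`c1ccc([C:4]#[N+:7][S-:8])cc1.c1coc([C:1]#[CH:9])n1>>c1ccc(-[c:4]2[n:7][s:8][cH:9][c:1]2-c2ncco2)cc1`

As drawn, from left to right, either reaction is a 1,3-dipolar cycloaddition of a nitrile sulfide to an alkyne.

The single change between the two structures is the group on C1 of the alkyne: a cyclopropyl group in the cyclopropyl member, an oxazol-2-yl group in the oxazol-2-yl member. The dipole is the same molecule in both reactions: a phenyl ring on C4 of the chain of C4, N7 and S8, with a formal positive charge on N7 and a formal negative charge on S8. The partner is a terminal alkyne, with C1 triply bonded to C9 and the hydrogen on C9. The cyclopropyl group is a saturated carbon ring of three atoms. The oxazol-2-yl group is a five-membered ring holding one oxygen and one nitrogen, attached through the carbon that lies between these two heteroatoms. Two bonds form in each reaction: C4-C1 joins the carbon end of the dipole to the substituted alkyne carbon, and S8-C9 joins its sulfur end to the terminal alkyne carbon. No bond is drawn as breaking. The triple bonds C4-N7 and C1-C9 of the reactants become ring bonds of the product. The varied group stands directly on C1, an atom that gains a bond, and it remains a substituent outside the new ring. Each product is an isothiazole, a five-membered ring of sulfur, nitrogen and three carbons, with sulfur and nitrogen bonded to each other. Around this ring run C4, N7, S8, C9 and C1, with the phenyl ring on C4, the varied group on C1 and the hydrogen on C9.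

No structure is optimised anew for either level: the geometries are those of B3LYP-D3(BJ)/def2-SVP; the zero of both barriers is the separated molecules; the barriers are given in electronic energy, in the gas phase; no lower barrier is named where the two lie within 1.0 kcal/mol.

At B3LYP/def2-SVP, the cyclopropyl member has a barrier of 18.0 kcal/mol and the oxazol-2-yl member one of 15.4 kcal/mol; between the two lies a gap of 2.6 kcal/mol, the oxazol-2-yl member being the lower.

At B3LYP-D3(BJ)/def2-SVP the barrier is 8.8 kcal/mol for the cyclopropyl member and 4.5 kcal/mol for the oxazol-2-yl member, a gap of 4.3 kcal/mol with the oxazol-2-yl member as the lower.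

The cyclopropyl member's barrier moves by -9.2 kcal/mol from B3LYP/def2-SVP to B3LYP-D3(BJ)/def2-SVP, the oxazol-2-yl member's by -10.9 kcal/mol; the oxazol-2-yl member's barrier less the cyclopropyl member's makes a gap of -2.6 kcal/mol before the change and of -4.3 kcal/mol after, a move of 1.7 kcal/mol.

Over 343 counted pairs, made of 273 reactions of this class, a barrier's move has a median size of 7.8 kcal/mol, a gap's move one of 0.3 kcal/mol, and eight of ten gaps move by no more than 0.9 kcal/mol; counted over the 128 pairs whose gap is called at B3LYP/def2-SVP: the same order at B3LYP-D3(BJ)/def2-SVP in 87, the other order in 10, too close to call in 31; this pair is among those counted.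

When a further pair of the class is taken up, the gap at B3LYP-D3(BJ)/def2-SVP is estimated as the gap at B3LYP/def2-SVP, plus or minus 0.9 kcal/mol in eight cases of ten; against a gap's 0.3 kcal/mol, a barrier's own median move is 7.8 kcal/mol: twice as much or more; what is counted is what the change of level does to a pair's gap, not the error of either level.

Here the gap moves by 1.7 kcal/mol, which is beyond the allowance of 0.9 kcal/mol; the order of the two holds, with the oxazol-2-yl member the lower at B3LYP/def2-SVP as at B3LYP-D3(BJ)/def2-SVP.

How often such an estimate holds was counted on some computed cases of the class; for further cases it may hold less often.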